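`Cl/[CH:9]=[CH:6]\[CH:7]=[CH2:8].N#C[C:1]#[C:3]C#N`

Reading the reacting atoms as drawn: C9 carries a chlorine and one hydrogen, C8 is a methylene end with two hydrogens, and C1 and C3 each carry a cyano group. The step as a whole: `Cl/[CH:9]=[CH:6]\[CH:7]=[CH2:8].N#C[C:1]#[C:3]C#N>>N#C[C:1]1=[C:3](C#N)[C@@H:9](Cl)[CH:6]=[CH:7][CH2:8]1`. As drawn, from left to right, this step is a Diels-Alder reaction with an alkyne as the dienophile.

On the left stand two molecules. The diene `[CH2:8]=[CH:7]/[CH:6]=[CH:9]\Cl` is an open chain of four carbons, running C9, C6, C7, C8, with the double bonds C6-C9 and C8-C7 joined through the single bond C7-C6. Its C6-C9 double bond is drawn with the chlorine and C7 on the same side. The dienophile `N#C[C:1]#[C:3]C#N` holds the triple bond C1-C3 between its two cyano groups. On the right stands one molecule, `N#C[C:1]1=[C:3](C#N)[C@@H:9](Cl)[CH:6]=[CH:7][CH2:8]1`, a six-membered carbocycle with two carbon-carbon double bonds. Two bonds are new there: C8-C1 and C9-C3. No bond breaks. C6-C9 drops to a single bond, C8-C7 drops to a single bond, and C7-C6 rises to a double bond. C1-C3, a triple bond on the left, is a double bond on the right. In the product, C9 is a stereocentre bonded to chlorine, hydrogen, C3 and C6, and C8 is a ring methylene between C7 and C1.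

The energies are electronic, in the gas phase; by reaction energy is meant the difference between the separate, relaxed molecules of the two sides; only the level of the energy changes: the geometries are those of B3LYP-D3(BJ)/def2-SVP. From B3LYP/def2-SVP to B3LYP-D3(BJ)/def2-SVP this step's reaction energy goes from -55.5 kcal/mol to -64.1 kcal/mol: the reaction energy shifts by -8.6 kcal/mol. In this class, with 121 steps counted, shifts run from -10.8 kcal/mol to -6.9 kcal/mol in eight cases of ten, with a median of -8.6 kcal/mol; this step, one of those counted, lies inside that span. For a further step of this class, the class's rule gives its reaction energy at B3LYP-D3(BJ)/def2-SVP as the one at B3LYP/def2-SVP less 8.6 kcal/mol; the margin is 2.2 kcal/mol, that span's farthest reach from its median; the margin is on the shift between the two levels alone, not on how accurate either level is. Worked on this step, -55.5 kcal/mol less 8.6 kcal/mol makes -64.1 kcal/mol: the value at B3LYP-D3(BJ)/def2-SVP, to the tenth.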